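The first reaction is drawn as `C=[C:9]([CH:13]=O)/[C:4](C)=[CH:2]\O>>C=[C:9]=[C:4](C)[CH:2](O)[CH:13]=O`, and the second reaction as `C#C[CH:11](C[C:12](O)=[O:14])[OH:8]>>C#C[C:11](C[CH:12](O)[OH:14])=[O:8]`.

The first reaction starts from a branched enol that also carries an aldehyde. Its chain runs from a terminal methylene group to C9, which bears the formyl carbon C13, and on to C4, which bears a methyl group. C4 is double-bonded to C2, and C2 carries the hydroxyl group of the enol. The drawing is thus a diene with a formyl group on an inner carbon and a hydroxyl group on one end. What changes is the place of the formyl group. C9-C13 breaks and C2-C13 forms in the same step, so the formyl carbon passes from C9 to C2, across C4. C4-C9 rises to a double bond, and C4-C2 drops to a single bond. C9 now carries two double bonds, one to the methylene carbon and one to C4, and that makes an allene. C2 ends as a saturated carbon bearing a hydrogen, the hydroxyl group and the formyl group. The methyl group on C4 stays where it is, and the terminal methylene group remains doubly bonded to C9. Every hydrogen of the drawing stays on the atom that bears it at the start. The reacting atoms C2, C4, C9 and C13 form a ring of four atoms at the transition state. All barriers here stand at ωB97M-V/def2-TZVP on geometries from B3LYP-D3(BJ)/def2-SVP in the gas phase; each barrier is counted from the minimum at the reactant end of the path. Temperature 298.15 K; zero-point and thermal terms from a frequency calculation at B3LYP-D3(BJ)/def2-SVP. The first reaction's barrier in kcal/mol: electronic energy 71.9; with zero-point energy 69.3; enthalpy 69.3; free energy (harmonic, 1 atm) 69.6; free energy (low modes after Grimme, 1 M) 69.4.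

The second reaction starts from a carboxylic acid with a secondary alcohol on its chain. The alcohol carbon C11 carries the hydroxyl oxygen O8, the hydrogen H11 and a terminal alkyne, and a methylene group joins C11 to the acid carbon C12. C12 bears a hydroxyl group and the carbonyl oxygen O14, and O8 bears H8. Here two hydrogens leave the alcohol end of the drawing and arrive at the acid end. C11-H11 breaks and C12-H11 forms, and O8-H8 breaks and O14-H8 forms, all in the same step. C11-O8 rises to a double bond, and C12-O14 drops to a single bond. The alcohol has become a ketone beside the alkyne, and the acid carbon has become a carbon bearing a hydrogen and two hydroxyl groups, a geminal diol. The hydroxyl group on C12 stays in place from start to end, and the alkyne and the methylene group stand in the product as they stand in the reactant. The atoms C11, H11, C12, O14, H8 and O8 form a ring of six atoms at the transition state. From electronic energy to free energy, the second reaction's barrier in kcal/mol reads 72.4 (electronic energy), 67.7 (zero-point energy added), 67.1 (enthalpy), 68.8 (free energy, harmonic, 1 atm), 68.4 (free energy, low modes after Grimme, 1 M). Moving the standard state from 1 atm to 1 M leaves both free-energy barriers as they are: in each reaction one species goes in and one saddle point comes out. Apart from the standard state, the last step moves the first reaction's barrier by -0.2 and the second's by -0.4 kcal/mol: the low modes' treatment after Grimme.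

Neither reactant holds a ring, and neither product does. Both drawings show a hydroxyl group and a carbonyl group at the start and at the end, and both products keep a carbon-carbon multiple bond at the end of the chain: the allene in the first reaction, the alkyne in the second. In the first reaction one carbon-carbon bond is exchanged for another. In the second reaction the carbon chain is connected the same way on both sides of the arrow, and the changes sit at two carbon-oxygen units. The first reaction turns a diene into an allene; the second turns an alcohol into a ketone and an acid into a diol. The substituents differ as well, with a methyl group and a formyl group in the first reaction, and an alkyne and a carboxylic acid in the second. Read side by side, in the second reaction a hydrogen is among the atoms whose bonds form or break, in the first reaction none is; both start from one molecule and end as one; the two are paired because their electronic barriers lie within 5.0 kcal/mol, their heavy atoms within three, they share no molecule and are not of one class. The two barriers lie within 1.0 kcal/mol of each other at both ends of the series, in electronic energy and in free energy (low modes after Grimme, 1 M). Step by step, the first reaction's barrier less the second's changes by +2.1 with zero-point energy, by +0.6 on the way to enthalpy, by -1.4 on the way to free energy and by +0.2 kcal/mol in the last step: together +1.5 kcal/mol, from -0.5 kcal/mol in electronic energy to +1.0 kcal/mol in free energy (low modes after Grimme, 1 M); a plus raises the first reaction's barrier against the second's. No other step moves the gap as far as zero-point energy does; that step leads in 74 of every 100 pairs of this kind (a hydrogen at the changing bonds in one reaction alone; both from one molecule to one) chosen as this one is, computed alike, in which one step leads at all; the parts of zero-point energy and of the step to free energy have opposite signs. Adding zero-point energy moves the second reaction's barrier by -4.7 and the first reaction's by -2.6 kcal/mol: the second reaction's step is the lower. In the second reaction as drawn, C11-H11 sits on the alcohol carbon, next to the alkyne and the hydroxyl oxygen O8. As drawn, the first reaction starts with eight bonds to hydrogen, the second with six. The first reaction has eight modes above 2,500 cm-1 in the reactant and eight at the saddle point; the second has six and four; in both the first count equals the number of bonds to hydrogen atoms; C11-H11 and O8-H8, the two bonds to hydrogen that break in the second reaction, stand beside two such modes that are missing at its saddle point; the first reaction has no bond to hydrogen that breaks and keeps every such mode. The modes above 2,500 cm-1 move the first reaction's barrier by +0.3 and the second's by -9.5 kcal/mol: the second reaction's part is the lower; all other modes together move the first's by -2.9 and the second's by +4.8 kcal/mol. As in 79 of 100 pairs of this kind, the reaction with a hydrogen among the atoms whose bonds form or break has the lower zero-point step; this share is counted over all pairs of the kind, and asks only which zero-point step is the lower. The modes above 2,500 cm-1 are the stretches of the bonds to hydrogen; in the second reaction the two bonds to hydrogen that break have no such stretch at the saddle point, and these stretches' zero-point energy comes off the barrier; the modes above 2,500 cm-1 put 9.8 kcal/mol between the two zero-point steps, and all other modes together close 7.7 kcal/mol of that gap again.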